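`C[S@@:9](=[O:6])[S:7][CH:8]1CCCC1`

H8-O6 has to form, and H8-C8 and S7-S9 have to break, in the step `C[S@@:9](=[O:6])[S:7][CH:8]1CCCC1>>C[S:9][OH:6].C1CC[C:8](=[S:7])C1`. In the reactant `C[S@@:9](=[O:6])[S:7][CH:8]1CCCC1`, S9 carries a methyl group, O6 and S7. S7 is joined to C8, a member of a ring of five carbon atoms, and C8 bears H8. On the product side, the sulfenic acid `C[S:9][OH:6]` holds the methyl group on S9, with O6 between S9 and H8. The thiocarbonyl compound `[S:7]=[C:8]1CCCC1` keeps the ring, with S7 on C8 alone. In the drawings, C8-S7 rises to a double bond and S9-O6 drops to a single bond. As drawn, from left to right, this step is a syn elimination of a thiosulfinate over five centres, giving a thiocarbonyl compound and a sulfenic acid. At the saddle point, the reacting atoms H8, O6, S9, S7 and C8 form a ring of five atoms.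

The saddle point and the minima on both sides were optimised at B3LYP-D3(BJ)/def2-SVP in the gas phase; every other level here is a single point on those structures. How high does this saddle point lie at each level? How far apart are the values of the levels? What reaction energy does each level give for the separate molecules? Throughout, energies are given in electronic energy at B3LYP-D3(BJ)/def2-SVP in the gas phase and a barrier is counted from the reactant at its lowest located minimum, unless something else is named.

The geometry's own level assigns the step a 15.5 kcal/mol barrier at B3LYP-D3(BJ)/def2-SVP in the gas phase, in electronic energy, above the reactant at its lowest located minimum. The next level keeps the basis set and changes the functional. That single point assigns a 15.9 kcal/mol barrier at PBE0-D3(BJ)/def2-SVP//B3LYP-D3(BJ)/def2-SVP in the gas phase, in electronic energy, above the reactant at its lowest located minimum. The two remaining levels share a basis set, which differs from the one of the first two, and each has a functional of its own. The first of them returns a 28.0 kcal/mol barrier at ωB97M-V/def2-TZVP//B3LYP-D3(BJ)/def2-SVP in the gas phase, in electronic energy, above the reactant at its lowest located minimum. The second returns a 27.5 kcal/mol barrier at ωB97X-D/def2-TZVP//B3LYP-D3(BJ)/def2-SVP in the gas phase, in electronic energy, above the reactant at its lowest located minimum.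

Now the reaction energies, taken in the same order of levels. For the geometry's own level the step has a 10.2 kcal/mol reaction energy at B3LYP-D3(BJ)/def2-SVP in the gas phase, in electronic energy, between the separate, relaxed molecules of the two sides. The single point with the same basis set gives a 12.5 kcal/mol reaction energy at PBE0-D3(BJ)/def2-SVP//B3LYP-D3(BJ)/def2-SVP in the gas phase, in electronic energy, between the separate, relaxed molecules of the two sides. The next level gives a 15.2 kcal/mol reaction energy at ωB97M-V/def2-TZVP//B3LYP-D3(BJ)/def2-SVP in the gas phase, in electronic energy, between the separate, relaxed molecules of the two sides. The last level gives a 15.2 kcal/mol reaction energy at ωB97X-D/def2-TZVP//B3LYP-D3(BJ)/def2-SVP in the gas phase, in electronic energy, between the separate, relaxed molecules of the two sides.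

There remains the size of each shift against the geometry's own level, level by level, in the order used for the barriers. Beginning with the level that keeps the basis set, in electronic energy in the gas phase, the change from B3LYP-D3(BJ)/def2-SVP to PBE0-D3(BJ)/def2-SVP//B3LYP-D3(BJ)/def2-SVP moves the barrier, counted from the reactant at its lowest located minimum, by 0.4 kcal/mol: the two values count as about the same. For the next level, in electronic energy in the gas phase, the change from B3LYP-D3(BJ)/def2-SVP to ωB97M-V/def2-TZVP//B3LYP-D3(BJ)/def2-SVP raises the barrier, counted from the reactant at its lowest located minimum, by 12.5 kcal/mol. For the last level, in electronic energy in the gas phase, the change from B3LYP-D3(BJ)/def2-SVP to ωB97X-D/def2-TZVP//B3LYP-D3(BJ)/def2-SVP raises the barrier, counted from the reactant at its lowest located minimum, by 12.0 kcal/mol.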